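Notes to self. Bonds to make and break, reading from `C[C:5](=O)[O:3]/[C:1](C)=[CH:7]\[C:9](c1ccco1)=[O:8]>>C[C:5](=O)[O:8]/[C:9](c1ccco1)=[CH:7]\[C:1](C)=[O:3]`: O8-C5 has to form and O3-C5 has to break. As drawn, from left to right, this step is a 1,5-shift of an acyl group between the two oxygens of an enol ester of a 1,3-dicarbonyl compound. Reactant and product are isomers, one molecule on each side. Now the reactant, `C[C:5](=O)[O:3]/[C:1](C)=[CH:7]\[C:9](=[O:8])c1ccco1`, and what each labelled atom carries. C5 is the carbonyl carbon of the acyl group: it bears a methyl group and a carbonyl oxygen, and its third bond goes to O3. O3 links C5 to C1. C1 bears a methyl group and is double-bonded to C7, and C7 carries one hydrogen and a single bond to C9. C9 is a ketone carbon: it holds O8 as its carbonyl oxygen and bears a furan ring, attached through the ring carbon next to the ring oxygen. That furan is a five-membered ring with one oxygen, and none of its bonds changes in this step. As drawn, O3 and C9 stand cis across the C1-C7 double bond. The chain O3, C1, C7, C9, O8 runs from the oxygen holding the acyl group to the carbonyl oxygen at its other end. With C5 passing from O3 to O8, the bonds of the chain change too: C9-C7 rises to a double bond, C1-O3 rises to a double bond, O8-C9 drops to a single bond and C7-C1 drops to a single bond. New in the product, `C[C:1](=[O:3])/[CH:7]=[C:9](\[O:8][C:5](C)=O)c1ccco1`: O8 now bears the acyl group, C9 has a double bond to C7, and C1 is a ketone carbon with O3 as its carbonyl oxygen. As drawn, O8 and C1 stand cis across the C9-C7 double bond. Electronic energies in the gas phase, barriers from the reactant at its lowest located minimum; both levels on geometries from B3LYP-D3(BJ)/def2-SVP. This step's barrier reads 12.5 kcal/mol at B3LYP-D3(BJ)/def2-SVP and 12.3 kcal/mol at B3LYP-D3(BJ)/def2-TZVP, a move by -0.2 kcal/mol. In its class, 160 steps computed alike, the same change comes to -0.1 kcal/mol in the median and to between -0.5 kcal/mol and +0.7 kcal/mol in eight of ten: this step lies inside that span. The class's median move, -0.1 kcal/mol, is small: what counts on a next step of this class computed alike is the allowance: the barrier at B3LYP-D3(BJ)/def2-SVP with the median added came within 0.8 kcal/mol of the barrier at B3LYP-D3(BJ)/def2-TZVP in eight of ten or more of these steps. Tried on this step: 12.4 kcal/mol expected, 12.3 kcal/mol found at B3LYP-D3(BJ)/def2-TZVP: off by 0.1 kcal/mol, inside the allowance.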